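Which bonds have to be made and broken in `O=[C:1]=[CH:6]Br.CC(C)(C)C[CH:4]=[O:2]>>CC(C)(C)C[C@@H:4]1[C@@H:6](Br)[C:1](=O)[O:2]1`?

The step drawn here, read from left to right, is a [2+2] cycloaddition of a ketene with a carbonyl compound to a beta-lactone.

Two bonds have to be made: C6-C4 and C1-O2. Neither exists on the left-hand side, where the two molecules stand apart. No atom leaves either molecule, and what is lost is the second bond of two double bonds. C6-C1 drops to a single bond, and C4-O2 drops to a single bond.

One of the two molecules is `O=[C:1]=[CH:6]Br`, a ketene. C1 is its central carbon, double-bonded to C6 and to an oxygen of its own, and C6 bears a bromine and a hydrogen. The other is `CC(C)(C)C[CH:4]=[O:2]`, an aldehyde. C4 is its carbonyl carbon and O2 its carbonyl oxygen, and C4 bears a hydrogen and a methylene group that carries a tert-butyl group.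

The right-hand side holds one molecule, `CC(C)(C)C[C@H:4]1[O:2][C:1](=O)[C@@H:6]1Br`, a lactone. Its ring has four members, two atoms from each reactant. C1 is now the carbonyl carbon of the lactone, and O2 is the ring oxygen. C6 and C4 each carry four different groups in the product, and the drawing fixes the configuration at each of them. Neither atom is a stereocentre in the reactants.

Energies, geometries and harmonic frequencies alike come from B3LYP-D3(BJ)/def2-SVP, gas phase; throughout this class two molecules become one; both reaction energies are differences between the separate, relaxed molecules of the two sides, product side less reactant side; each species counts as an ideal gas at 1 atm, 298.15 K. This step's reaction energy is -37.5 kcal/mol in electronic energy and -18.8 kcal/mol in free energy: a correction of +18.7 kcal/mol. Two molecules end as one, so free motion has turned into vibration: the entropy term alone comes to +15.1 kcal/mol; the rest of the correction, +3.6 kcal/mol, is zero-point energy and thermal enthalpy. Over all 22,021 computed steps in which two molecules become one, whatever their class, none larger than 28 non-hydrogen atoms, the middle one of the corrections is +18.1 kcal/mol; four in five stay between +16.1 kcal/mol and +19.7 kcal/mol; without a class to go by, the estimate is the electronic reaction energy plus 18.1 kcal/mol, give or take 2.0 kcal/mol. That count is mostly of cycloadditions, though, and a whole class of any kind can lie outside its margin, often at about 15 kcal/mol. For the 383 steps counted in this class alone the correction has a median of +18.2 kcal/mol and spans +17.1 kcal/mol to +19.0 kcal/mol in four cases of five; this step's own correction lies inside that range. The class's rule gives a further step's reaction energy in free energy as its electronic reaction energy plus 18.2 kcal/mol, give or take 1.1 kcal/mol, that range's farthest reach from its median; a margin here is on the correction alone, not on the reaction energy's own accuracy. Worked on this step, the rule by the count of molecules gives -19.4 kcal/mol; computed: -18.8 kcal/mol; 0.6 kcal/mol apart, inside the count's margin of 2.0 kcal/mol. By the class's rule the estimate is -37.5 kcal/mol plus 18.2 kcal/mol, or -19.3 kcal/mol: a gap of 0.5 kcal/mol to the computed -18.8 kcal/mol, inside that rule's margin of 1.1 kcal/mol; on this step the class's rule is the closer of the two.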